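Start with the ring of atoms in which the bonds change, and trace it with your finger in the reactant `c1coc([C@@H:7]([O:4][CH:9]=[CH2:8])[CH:3]=[CH2:5])n1`. Begin at O4. It is bonded to C7 on one side and to C9 on the other. C7 carries the oxazole ring and a vinyl group, C3 and C5. C9 is joined to C8, the methylene end of the vinyl ether. Six atoms, then: O4, C7, C3, C5, C8, C9. What is missing from that chain? A link between C5 and C8, the two terminal carbons.

Now look at the product, `c1coc(/[CH:7]=[CH:3]\[CH2:5][CH2:8][CH:9]=[O:4])n1`. C8-C5 forms as a new bond, and O4-C7 breaks. What happens to the four bonds in between? C9-O4 rises to a double bond and gives the aldehyde. C7-C3 rises to a double bond next to the oxazole. C8-C9 drops to a single bond, and C3-C5 drops to a single bond. The whole step is `c1coc([C@@H:7]([O:4][CH:9]=[CH2:8])[CH:3]=[CH2:5])n1>>c1coc(/[CH:7]=[CH:3]\[CH2:5][CH2:8][CH:9]=[O:4])n1`. At the saddle point the reacting atoms form a ring of six atoms, and the optimised structure has it in the boat shape.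

How high is the barrier of this step, and how does the number depend on the level at which you ask? You need a convention before any energy is named: the level is B3LYP-D3(BJ)/def2-SVP in the gas phase and the energies are given in electronic energy, unless something else is named; a barrier is counted from the reactant at its lowest located minimum. All structures, the saddle point and the minima on both sides, were optimised there, and every other level is a single point on them. On its own geometries, the calculation finds a barrier in electronic energy above the reactant at its lowest located minimum at B3LYP-D3(BJ)/def2-SVP in the gas phase that comes to 24.1 kcal/mol. The energy of the step as a whole comes out as a -26.2 kcal/mol reaction energy in electronic energy between the separate, relaxed molecules of the two sides at B3LYP-D3(BJ)/def2-SVP in the gas phase.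

Now take the other levels one by one, beginning with the two that share a functional name. What does the Pople-type basis give? The single points yield a barrier in electronic energy above the reactant at its lowest located minimum at ωB97X-D/6-311+G(d,p)//B3LYP-D3(BJ)/def2-SVP in the gas phase that comes to 31.7 kcal/mol. Against the geometry's own level, in electronic energy in the gas phase, the change from B3LYP-D3(BJ)/def2-SVP to ωB97X-D/6-311+G(d,p)//B3LYP-D3(BJ)/def2-SVP raises the barrier, counted from the reactant at its lowest located minimum, by 7.6 kcal/mol. The two sides of the step are separated here by a -26.1 kcal/mol reaction energy in electronic energy between the separate, relaxed molecules of the two sides at ωB97X-D/6-311+G(d,p)//B3LYP-D3(BJ)/def2-SVP in the gas phase.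

And with the other basis set? There you read a barrier in electronic energy above the reactant at its lowest located minimum at ωB97X-D/def2-TZVP//B3LYP-D3(BJ)/def2-SVP in the gas phase that comes to 32.6 kcal/mol. As for the shift, in electronic energy in the gas phase, the change from B3LYP-D3(BJ)/def2-SVP to ωB97X-D/def2-TZVP//B3LYP-D3(BJ)/def2-SVP raises the barrier, counted from the reactant at its lowest located minimum, by 8.5 kcal/mol. Alongside it stands a -25.2 kcal/mol reaction energy in electronic energy between the separate, relaxed molecules of the two sides at ωB97X-D/def2-TZVP//B3LYP-D3(BJ)/def2-SVP in the gas phase.

One level remains. What does it say of the same saddle point? Its answer is a barrier in electronic energy above the reactant at its lowest located minimum at ωB97M-V/def2-TZVP//B3LYP-D3(BJ)/def2-SVP in the gas phase that comes to 33.8 kcal/mol. For the step as a whole it has a -23.3 kcal/mol reaction energy in electronic energy between the separate, relaxed molecules of the two sides at ωB97M-V/def2-TZVP//B3LYP-D3(BJ)/def2-SVP in the gas phase. Set beside the starting value, in electronic energy in the gas phase, the change from B3LYP-D3(BJ)/def2-SVP to ωB97M-V/def2-TZVP//B3LYP-D3(BJ)/def2-SVP raises the barrier, counted from the reactant at its lowest located minimum, by 9.7 kcal/mol.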